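`C[CH:8]=[N+:6]=[N-:1].C/[CH:9]=[CH:2]\C=O`

The bonds to be made are C8-C2 and N1-C9, in `C[CH:8]=[N+:6]=[N-:1].C/[CH:9]=[CH:2]\C=O>>C[C@@H:8]1[N:6]=[N:1][C@H:9](C)[C@@H:2]1C=O`.

As drawn, from left to right, this step is a 1,3-dipolar cycloaddition of a diazo compound to an alkene.

What is the molecule that brings C8 and N1? It is diazoethane, `C[CH:8]=[N+:6]=[N-:1]`, a chain of C8, N6 and N1. C8 bears a methyl group, N6 carries a formal positive charge, and the end nitrogen N1 carries a formal negative charge.

What is its partner? It is the aldehyde `C/[CH:9]=[CH:2]\C=O`, with a double bond between C2 and C9. C2 bears the aldehyde group and C9 bears a methyl group, and these two groups are drawn on the same side of the double bond.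

What stands on the product side? There is one neutral molecule, the pyrazoline `C[C@@H:8]1[N:6]=[N:1][C@H:9](C)[C@@H:2]1C=O`, with a five-membered ring of C8, N6, N1, C9 and C2. C8, C9 and C2 are stereocentres, each drawn with a defined configuration.

What gives way to the new bonds? No bond breaks outright. C8-N6 drops to a single bond. C2-C9 drops to a single bond. The formal charges on N6 and N1 are gone.

The class is one in which two molecules become one; the level is B3LYP-D3(BJ)/def2-SVP in the gas phase, for geometries and harmonic frequencies too; the two reaction energies told here are taken between the separate, relaxed molecules of the two sides, as the product side's energy less the reactant side's.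

The correction of this step is +4.8 kcal/mol: its reaction energy is -30.0 kcal/mol in electronic energy and -25.2 kcal/mol with zero-point energy.

Zero-point energy is what vibrations hold even at absolute zero; where two molecules join, part of their translation and rotation turns into new vibrations, which add to the product side's zero-point energy.

Over all 22,029 computed steps in which two molecules become one, whatever their class, none larger than 28 non-hydrogen atoms, +4.5 kcal/mol is the median correction, and from +3.4 kcal/mol to +5.6 kcal/mol lie four in five; for a similar step of a class not counted here: add 4.5 kcal/mol to its electronic reaction energy; margin 1.1 kcal/mol. That margin comes from the classes counted, most of them cycloadditions, and holds less often outside them.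

For the 719 steps counted in this class alone the correction has a median of +4.9 kcal/mol and spans +4.1 kcal/mol to +5.6 kcal/mol in four cases of five; the step told here stands inside that range.

Knowing the class sharpens the estimate: add 4.9 kcal/mol to the electronic reaction energy of a further step to reach the one with zero-point energy, margin 0.8 kcal/mol, that range's farthest reach from its median; the margins told here describe the correction's spread, not the reaction energy's accuracy.

Worked on this step, the rule by the count of molecules gives -25.5 kcal/mol; computed: -25.2 kcal/mol; 0.3 kcal/mol apart, inside the count's margin of 1.1 kcal/mol.

With the class's median instead, -30.0 kcal/mol plus 4.9 kcal/mol makes -25.1 kcal/mol, 0.1 kcal/mol away from the computed -25.2 kcal/mol, inside the class's margin of 0.8 kcal/mol; on this step the class's rule is the closer of the two. B3LYP-D3(BJ)/def2-SVP puts this step's electronic reaction energy too high: on the same geometries ωB97M-V/def2-TZVP gives -38.7 kcal/mol.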